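`Fc1cccc([C:4]#[N+:2][O-:3])c1.CO[C:6]#[C:5]C`

Two bonds have to be made, C4-C5 and O3-C6, in the step `Fc1cccc([C:4]#[N+:2][O-:3])c1.CO[C:6]#[C:5]C>>CO[c:6]1[o:3][n:2][c:4](-c2cccc(F)c2)[c:5]1C`. The nitrile oxide `[O-:3][N+:2]#[C:4]c1cccc(F)c1` has a fluorophenyl group on C4, and C4 is triple-bonded to N2, which carries the formal positive charge, while O3 carries the formal negative charge. The alkyne `C[C:5]#[C:6]OC` has a triple bond between C5 and C6, with a methyl group on C5 and a methoxy group on C6. Joining C4 to C5 and O3 to C6 closes a five-membered ring of O3, N2, C4, C5 and C6, the ring of the product `CO[c:6]1[o:3][n:2][c:4](-c2cccc(F)c2)[c:5]1C`, in which the fluorophenyl group stays on C4, the methyl group on C5 and the methoxy group on C6. No drawn bond breaks; N2-O3, C4-N2 and C5-C6 stand in the ring of the product. As drawn, from left to right, this step is a 1,3-dipolar cycloaddition of a nitrile oxide to an alkyne.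

The saddle point of this step, where the reacting atoms form a ring of five atoms, and the minima on both sides were optimised at B3LYP-D3(BJ)/def2-SVP. The other two levels, B3LYP-D3(BJ)/def2-TZVP and M06-2X/def2-TZVP, are single points on those geometries. By how much does each of them differ from the level of the geometry? How high is the barrier at each level? And what reaction energy does each level give?

The setting, unless another is named: electronic energy, B3LYP-D3(BJ)/def2-SVP, the gas phase, with a barrier measured from the separated molecules. Taking the shifts in turn, with B3LYP-D3(BJ)/def2-SVP as the reference, B3LYP-D3(BJ)/def2-TZVP//B3LYP-D3(BJ)/def2-SVP gives a barrier, counted from the separated molecules, that is 2.5 kcal/mol higher, in electronic energy in the gas phase. For the second single point, with B3LYP-D3(BJ)/def2-SVP as the reference, M06-2X/def2-TZVP//B3LYP-D3(BJ)/def2-SVP gives a barrier, counted from the separated molecules, that is 7.8 kcal/mol higher, in electronic energy in the gas phase.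

Now the barriers themselves. At the level of the geometry, the step has a barrier of 10.9 kcal/mol at B3LYP-D3(BJ)/def2-SVP in the gas phase, in electronic energy, above the separated molecules. The same saddle point then carries a barrier of 13.4 kcal/mol at B3LYP-D3(BJ)/def2-TZVP//B3LYP-D3(BJ)/def2-SVP in the gas phase, in electronic energy, above the separated molecules. The third value for this cycloaddition is a barrier of 18.7 kcal/mol at M06-2X/def2-TZVP//B3LYP-D3(BJ)/def2-SVP in the gas phase, in electronic energy, above the separated molecules.

The other end of the step is the product ring. From the two reactants to `COc1onc(-c2cccc(F)c2)c1C`, the calculation arrives at a reaction energy of -88.5 kcal/mol at B3LYP-D3(BJ)/def2-SVP in the gas phase, in electronic energy, between the separate, relaxed molecules of the two sides. The first single point gives a reaction energy of -82.6 kcal/mol at B3LYP-D3(BJ)/def2-TZVP//B3LYP-D3(BJ)/def2-SVP in the gas phase, in electronic energy, between the separate, relaxed molecules of the two sides. The second single point gives a reaction energy of -87.6 kcal/mol at M06-2X/def2-TZVP//B3LYP-D3(BJ)/def2-SVP in the gas phase, in electronic energy, between the separate, relaxed molecules of the two sides.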